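`C=C[C@@H:8]1[CH-:3][N@+:9]1(C)N(C)N`

A vinyl group and one hydrogen on C8, a single hydrogen on C3, and on N9 a methyl group plus a nitrogen that carries its own methyl group and a terminal amino group: that is the left side of `C=C[C@@H:8]1[CH-:3][N@+:9]1(C)N(C)N>>C=C/[CH:8]=[CH:3]\[N:9](C)N(C)N`. The steps classed with this one are steps that start from one molecule, taken from a public data set and computed anew; they share one pattern of bonds with it: a carbon-nitrogen bond breaks and a carbon-carbon single bond becomes a double bond. Of a structure only the changing bonds, and which of them have an atom in common, decide on membership; 10 non-hydrogen atoms is the largest member's size.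

The reactant is a three-membered ring of two carbons and one nitrogen, neutral overall, with two formal charges in it. The plus charge stands on N9, which has four bonds to non-hydrogen atoms: C3, C8, the methyl carbon and the chain nitrogen. The minus charge stands on C3, the ring carbon that carries a lone pair as drawn. One bond breaks: N9-C8, and the ring opens there. C3-C8, the ring's carbon-carbon bond, rises to a double bond. The product is an open, uncharged chain: C8 now bears the vinyl group and one hydrogen, C3 bears one hydrogen and N9, and N9 is a neutral amine nitrogen. The vinyl group and N9 are drawn cis across the new double bond.

Counted from the minimum at the reactant end of the path: electronic energies, gas phase, geometries from B3LYP-D3(BJ)/def2-SVP throughout. Between M06-2X/def2-TZVP and ωB97M-V/def2-TZVP this step's barrier moves by -1.7 kcal/mol: from 19.7 kcal/mol to 18.0 kcal/mol. That move has a median of -0.9 kcal/mol in its class (87 steps computed alike) and runs from -1.5 kcal/mol to -0.3 kcal/mol in eight of ten: this step lies under the lower end of that span. Take the barrier at M06-2X/def2-TZVP of a next step computed alike and add the median of its class; the barrier at ωB97M-V/def2-TZVP should lie within 0.6 kcal/mol of that: in the class itself that held for eight of ten or more of the steps. This step's own barriers, 19.7 kcal/mol at M06-2X/def2-TZVP and 18.0 kcal/mol at ωB97M-V/def2-TZVP, differ by 1.7 kcal/mol; once the median is added the distance is 0.8 kcal/mol (the sum: 18.8 kcal/mol): outside the allowance. This step is one of the 87 steps counted.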